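At the reactant end of the path, the bonds are those drawn on the left of this reaction: `C[N+:4](=[CH2:8])[N-:9]C(=O)C(F)(F)F.CC(=O)N[CH:6]=[CH2:7]>>CC(=O)N[C@@H:6]1[CH2:8][N:4](C)[N:9](C(=O)C(F)(F)F)[CH2:7]1`. The left-hand partner holds a chain of three atoms, C8, N4 and N9. C8 is a methylene carbon joined to N4 by a double bond. N4 bears a methyl group and the formal positive charge. N9 is bonded to N4, bears the trifluoroacetyl group and carries the formal negative charge. The second partner is an alkene: C6 bears the acetamido group through its nitrogen and carries one hydrogen atom, and C7 is a terminal methylene carbon. The step drawn here, read from left to right, is a 1,3-dipolar cycloaddition of an azomethine imine to an alkene. Two bonds form, C8-C6 and N9-C7. C8-N4 drops to a single bond, and C6-C7 drops to a single bond. On the right of the reaction the formal charges are gone, and the skeleton is a five-membered ring holding two neighbouring nitrogen atoms. Read around that ring by label, C6 stands between the methylene carbons C8 and C7. Each nitrogen is bonded to three heavy atoms: N4 to C8, N9 and the methyl carbon; N9 to C7, N4 and the carbonyl carbon of the trifluoroacetyl group. C6 is a stereocentre as drawn. The transition state on this path has the exo shape, with the acetamido group as the reference group.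

The setting, unless another is named: electronic energy, B3LYP-D3(BJ)/def2-SVP, the gas phase, with a barrier measured from the complex of the two partners. The bond orders are of Wiberg's kind, in the IAO basis. The drawing leaves open how high the path climbs, where its saddle point lies and how far the forming bonds have come there. The atoms to watch are C8 and C6, and N9 and C7: once 2% of the stretch of the path in which the bonds change lies behind, the electronic energy at B3LYP-D3(BJ)/def2-SVP in the gas phase has come to 10.7 kcal/mol above the complex of the two partners; C8-C6 measures 2.80 Å (bond order 0.05), N9-C7 measures 2.65 Å (0.05). Where does the transition state lie along that stretch? 51% of the stretch of the path in which the bonds change lies before the transition state. How high is the saddle point? The calculation finds a barrier that comes to 19.2 kcal/mol in electronic energy above the complex of the two partners at B3LYP-D3(BJ)/def2-SVP in the gas phase. Beside it stands a barrier that comes to 21.5 kcal/mol in electronic energy above the complex of the two partners at ωB97M-V/def2-TZVP//B3LYP-D3(BJ)/def2-SVP in the gas phase. How far have the two forming bonds come at that point? Early or late is judged here by the bond orders: on average the two forming bonds have come 37% of their way at the transition state (early under 40%, late over 60%), which makes it early; the place on the way, in per cent of the stretch, is a second measure. The path runs in one stage. Attention returns to C8-C6 and N9-C7: once 97% of the stretch of the path in which the bonds change lies behind, the electronic energy at B3LYP-D3(BJ)/def2-SVP in the gas phase has come to 11.6 kcal/mol below the complex of the two partners; C8-C6 measures 1.60 Å (bond order 0.93), N9-C7 measures 1.67 Å (0.87). The path goes on beyond the point at 97% of that stretch: the energy there is still 13.7 kcal/mol above the minimum at the product end of the path. The step has a reaction energy of -25.3 kcal/mol in electronic energy between the minima at the two ends of the path at B3LYP-D3(BJ)/def2-SVP in the gas phase.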